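`C[C:4]#[N+:2][N-:8]c1ccccc1.COC[C:7]#[CH:6]`

A methyl group sits on C4 of `C[C:4]#[N+:2][N-:8]c1ccccc1`, and a phenyl group sits on N8, at the opposite end of the three-atom chain C4, N2, N8. N2 stands in the middle of that chain, joined to C4 by a triple bond and drawn with a formal positive charge, while N8 is drawn with a formal negative charge. N2 itself carries no group. The other molecule, `COC[C:7]#[CH:6]`, is a small ether that ends in a carbon-carbon triple bond. A methoxymethyl group sits on C7, its oxygen linking a methyl group to the methylene carbon attached there, and C6, the terminal carbon, bears a single hydrogen. Of the four atoms that will be joined, C4, C7 and N8 each bear a carbon substituent, and C6 bears hydrogen. The two ends of the chain add across the two ends of the triple bond. C4-C7 forms between the methyl-bearing carbon and the carbon that holds the methoxymethyl group, and in the same step N8-C6 forms between the phenyl-bearing nitrogen and the terminal carbon. The product is `COC[c:7]1[c:4](C)[n:2][n:8](-c2ccccc2)[cH:6]1`, and its new ring has five atoms. In that ring, C4-N2 and C7-C6 are triple bonds no longer, and N2 and N8 are drawn without formal charges.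

We have computed 33 reactions of this reaction's class ourselves and counted them into a card (a summary in numbers, counted over reactions of one class); as drawn, each of them is a 1,3-dipolar cycloaddition of a nitrile imine to an alkyne; all of them pair a nitrile imine with a terminal alkyne; where a reaction has more than one path, the card counts the one that bonds the substituted carbon of the alkyne to the carbon end of the dipole; each holds 10 to 15 non-hydrogen atoms in all. Energies are electronic energies at ωB97M-V/def2-TZVP//B3LYP-D3(BJ)/def2-SVP in the gas phase; a barrier counts from the separated molecules. Eight of ten barriers of the card lie between 1.5 kcal/mol and 9.4 kcal/mol; the median is 5.5 kcal/mol. With each member left out in turn, the median of the others misses its barrier by 2.3 kcal/mol on the mean and comes within two kcal/mol for 52% of them. The estimate for this reaction is 5.6 kcal/mol: the median of the members beside it. For this reaction the calculation gives a barrier of 5.5 kcal/mol. Against the card's middle eight tenths this barrier lies inside the span. Estimate and calculation lie 0.1 kcal/mol apart, the estimate too high; on the mean the card errs by 2.3 kcal/mol, so this miss is the smaller. At the saddle point, C4-C7 measures 2.32 Å to 2.47 Å in eight of ten of the card's reactions, 2.36 Å by the card's estimate and 2.34 Å in the calculation; N8-C6 measures 2.28 Å to 2.45 Å in eight of ten of the card's reactions, 2.37 Å by the card's estimate and 2.38 Å in the calculation.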